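In the diene `C/[CH:4]=[CH:6]/[CH:8]=[CH:2]/Cl` a methyl group sits on C4 and a chlorine atom on C2, the two ends of the chain C4, C6, C8, C2. The aldehyde `[O:7]=[CH:1]Cc1cc(F)cc(F)c1` has its carbonyl carbon C1 bonded to the oxygen O7, to a hydrogen and to a methylene group that carries a difluorophenyl ring. No catalyst appears in the reaction as drawn: `C/[CH:4]=[CH:6]/[CH:8]=[CH:2]/Cl.Fc1cc(F)cc(C[CH:1]=[O:7])c1>>C[C@@H:4]1[CH:6]=[CH:8][C@H:2](Cl)[C@@H:1](Cc2cc(F)cc(F)c2)[O:7]1`. The step drawn here, read from left to right, is a hetero-Diels-Alder reaction of a diene with a heterodienophile. Two bonds form, C2-C1 and C4-O7. C1-O7 drops to a single bond, C8-C6 rises to a double bond, and C2-C8 and C6-C4 each drop to a single bond. The reacting atoms form a ring of six atoms, and the transition state is exo.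

The forecaster reasoned that an aldehyde with no catalyst would be a poor two-atom partner. It expected the chlorine on C2 and the methyl group on C4 to partly cancel in their effects on the diene. The forecaster concluded that the electronic match of the pair would be weak and expected a barrier above that of an all-carbon cycloaddition of a simple diene with an activated alkene. From the structures one would expect the two new bonds to outweigh the lost carbonyl pi bond and the lost alkene pi bond. The forecaster judged the release of energy to be moderate and short of an all-carbon case because the strong carbonyl pi bond would be sacrificed.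

For the numbers that follow, unless the sentence names something else, read every energy as electronic energy at ωB97M-V/def2-TZVP on geometries from B3LYP-D3(BJ)/def2-SVP in the gas phase and every barrier as measured from the separated molecules. The calculation arrives at a barrier of 19.8 kcal/mol at ωB97M-V/def2-TZVP//B3LYP-D3(BJ)/def2-SVP in the gas phase, in electronic energy, above the separated molecules. Concerning this climb, the blind forecast of 31.0 kcal/mol for the barrier in electronic energy above the separated molecules at ωB97M-V/def2-TZVP//B3LYP-D3(BJ)/def2-SVP in the gas phase was 11.2 kcal/mol too high.

That figure is the bare electronic one, and the first step away from it is a barrier of 22.0 kcal/mol at ωB97M-V/def2-TZVP//B3LYP-D3(BJ)/def2-SVP in the gas phase, in electronic energy with zero-point energy, above the separated molecules. The step to the next kind of energy yields a barrier of 21.0 kcal/mol at ωB97M-V/def2-TZVP//B3LYP-D3(BJ)/def2-SVP in the gas phase, in enthalpy, above the separated molecules. The free energy of activation is the difference in free energy between the saddle point and the separated molecules, at a stated temperature and standard state. For this quantity the saddle point stands at a barrier of 36.2 kcal/mol at ωB97M-V/def2-TZVP//B3LYP-D3(BJ)/def2-SVP in the gas phase, in free energy (harmonic, 1 atm), above the separated molecules. Another treatment of the vibrations brings a barrier of 37.1 kcal/mol at ωB97M-V/def2-TZVP//B3LYP-D3(BJ)/def2-SVP in the gas phase, in free energy (low modes after Grimme, 1 atm), above the separated molecules. Changing the standard state gives a barrier of 34.3 kcal/mol at ωB97M-V/def2-TZVP//B3LYP-D3(BJ)/def2-SVP in the gas phase, in free energy (harmonic, 1 M), above the separated molecules and a barrier of 35.2 kcal/mol at ωB97M-V/def2-TZVP//B3LYP-D3(BJ)/def2-SVP in the gas phase, in free energy (low modes after Grimme, 1 M), above the separated molecules.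

The level of theory is the remaining choice. On the geometries optimised at B3LYP-D3(BJ)/def2-SVP, the saddle point's and those of the minima on both sides, the barrier in electronic energy above the separated molecules in the gas phase comes to 13.5 kcal/mol at B3LYP-D3(BJ)/def2-SVP, 18.4 kcal/mol at B3LYP-D3(BJ)/def2-TZVP, 22.1 kcal/mol at ωB97X-D/def2-TZVP and 19.8 kcal/mol at ωB97M-V/def2-TZVP. Read as shifts, with B3LYP-D3(BJ)/def2-SVP as the reference, B3LYP-D3(BJ)/def2-TZVP//B3LYP-D3(BJ)/def2-SVP gives a barrier, counted from the separated molecules, that is 4.9 kcal/mol higher, in electronic energy in the gas phase, and with B3LYP-D3(BJ)/def2-SVP as the reference, ωB97X-D/def2-TZVP//B3LYP-D3(BJ)/def2-SVP gives a barrier, counted from the separated molecules, that is 8.6 kcal/mol higher, in electronic energy in the gas phase.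

The step ends in the product `C[C@@H]1C=C[C@H](Cl)[C@@H](Cc2cc(F)cc(F)c2)O1`. The path carries a -26.6 kcal/mol reaction energy at ωB97M-V/def2-TZVP//B3LYP-D3(BJ)/def2-SVP in the gas phase, in electronic energy, between the minima at the two ends of the path. It also carries a -22.5 kcal/mol reaction energy at B3LYP-D3(BJ)/def2-SVP in the gas phase, in electronic energy, between the minima at the two ends of the path. The two sides have a -31.1 kcal/mol reaction energy at ωB97M-V/def2-TZVP//B3LYP-D3(BJ)/def2-SVP in the gas phase, in electronic energy, between the separate, relaxed molecules of the two sides. The blind forecast of -18.0 kcal/mol for the reaction energy in electronic energy between the separate, relaxed molecules of the two sides at ωB97M-V/def2-TZVP//B3LYP-D3(BJ)/def2-SVP in the gas phase was 13.1 kcal/mol too high.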